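`C[C:2]#[N+:3][CH2-:6].C[C:1]#[C:5]c1ccccc1`

We have two molecules on the board, so let us read them before we say anything else. In the first, C2 carries a methyl group and is joined by a triple bond to N3. N3 carries the methylene end C6, and the formal charges sit as plus on N3 and minus on C6. In the second, C1 carries a methyl group and C5 carries a phenyl group, and C1 and C5 share a triple bond. The step as drawn is `C[C:2]#[N+:3][CH2-:6].C[C:1]#[C:5]c1ccccc1>>C[C:2]1=[N:3][CH2:6][C:5](c2ccccc2)=[C:1]1C`. The new bonds are C2-C1 and C6-C5, and C1-C5 is drawn double in the product. The product ring has five atoms. As drawn, from left to right, this step is a 1,3-dipolar cycloaddition of a nitrile ylide to an alkyne.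

What would someone see here with no computer at hand? The forecaster reasoned that the ylide lay high in energy and would bend easily toward the transition state. It expected that high-lying dipole to reach an early transition state. The loss of conjugation between the phenyl group and the triple bond should push the barrier up somewhat, and so should the substitution at both alkyne carbons. Two new carbon-carbon bonds should pay for one alkyne pi bond and the ylide pi system. The product should also gain a carbon-nitrogen double bond next to a carbon-carbon double bond. The forecaster argued that the charge-separated ylide would be quenched in the product. It concluded that the step would release energy on that account.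

Now we need a convention for the numbers. Unless something else is named, an energy here is an electronic energy at ωB97M-V/def2-TZVP on geometries from B3LYP-D3(BJ)/def2-SVP in the gas phase and a barrier is counted from the separated molecules. So how high is the saddle point? The calculation finds a 9.8 kcal/mol barrier in electronic energy above the separated molecules at ωB97M-V/def2-TZVP//B3LYP-D3(BJ)/def2-SVP in the gas phase. The blind forecast of 9.0 kcal/mol for the barrier in electronic energy above the separated molecules at ωB97M-V/def2-TZVP//B3LYP-D3(BJ)/def2-SVP in the gas phase turned out 0.8 kcal/mol too low, which counts as a hit.

But that count depends on where we put the zero, so let us move it. The same saddle point now stands as a 14.4 kcal/mol barrier in electronic energy above the complex of the two partners at ωB97M-V/def2-TZVP//B3LYP-D3(BJ)/def2-SVP in the gas phase. How far apart do the two zeros lie on the geometry's own method? Counted from the complex of the two partners the barrier in electronic energy at B3LYP-D3(BJ)/def2-SVP in the gas phase is 5.9 kcal/mol higher than counted from the separated molecules. Keep basis-set superposition in mind: with a double-zeta basis, partners that sit close use each other's basis functions, so the complex and the saddle point both come out a few kcal/mol too low relative to the separated molecules.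

Next we hold the structures still and change the method. With the saddle point and the minima on both sides kept as optimised at B3LYP-D3(BJ)/def2-SVP, the barrier in electronic energy above the separated molecules in the gas phase comes to 6.8 kcal/mol at B3LYP-D3(BJ)/def2-SVP, 12.8 kcal/mol at B3LYP/6-31G(d), 8.6 kcal/mol at B3LYP-D3(BJ)/def2-TZVP, 9.0 kcal/mol at M06-2X/6-311+G(d,p) and 9.8 kcal/mol at ωB97M-V/def2-TZVP. Let us take those changes one at a time. To begin with, in electronic energy in the gas phase, the change from B3LYP-D3(BJ)/def2-SVP to B3LYP/6-31G(d)//B3LYP-D3(BJ)/def2-SVP raises the barrier, counted from the separated molecules, by 6.0 kcal/mol. Then, in electronic energy in the gas phase, the change from B3LYP-D3(BJ)/def2-SVP to B3LYP-D3(BJ)/def2-TZVP//B3LYP-D3(BJ)/def2-SVP raises the barrier, counted from the separated molecules, by 1.8 kcal/mol. Finally, in electronic energy in the gas phase, the change from B3LYP-D3(BJ)/def2-SVP to M06-2X/6-311+G(d,p)//B3LYP-D3(BJ)/def2-SVP raises the barrier, counted from the separated molecules, by 2.2 kcal/mol.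

Solvent comes last on the board, with two models for each of two solvents. For the first solvent, at B3LYP-D3(BJ)/def2-SVP, in electronic energy, a conductor-like polarizable continuum model of acetonitrile in place of the gas phase raises the barrier, counted from the separated molecules, by 1.4 kcal/mol, while at B3LYP-D3(BJ)/def2-SVP, in electronic energy, the SMD (solvation model based on density) continuum model of acetonitrile in place of the gas phase raises the barrier, counted from the separated molecules, by 1.8 kcal/mol. For the second, at B3LYP-D3(BJ)/def2-SVP, in electronic energy, a conductor-like polarizable continuum model of toluene in place of the gas phase moves the barrier, counted from the separated molecules, by 0.8 kcal/mol: the two values count as about the same, while at B3LYP-D3(BJ)/def2-SVP, in electronic energy, the SMD (solvation model based on density) continuum model of toluene in place of the gas phase raises the barrier, counted from the separated molecules, by 1.8 kcal/mol.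

That leaves the question of where the step leads. The path ends at a -90.4 kcal/mol reaction energy in electronic energy between the minima at the two ends of the path at ωB97M-V/def2-TZVP//B3LYP-D3(BJ)/def2-SVP in the gas phase. We also have a -84.9 kcal/mol reaction energy in electronic energy between the minima at the two ends of the path at B3LYP-D3(BJ)/def2-SVP in the gas phase. The two sides show a -95.0 kcal/mol reaction energy in electronic energy between the separate, relaxed molecules of the two sides at ωB97M-V/def2-TZVP//B3LYP-D3(BJ)/def2-SVP in the gas phase. The blind forecast of -78.0 kcal/mol for the reaction energy in electronic energy between the separate, relaxed molecules of the two sides at ωB97M-V/def2-TZVP//B3LYP-D3(BJ)/def2-SVP in the gas phase turned out 17.0 kcal/mol too high.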